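The ring in which the bonds change holds five atoms, and the reaction as drawn names them: `COC(=O)[C:8]#[N+:5][N-:3]C.C[C:4](c1cccs1)=[O:7]>>COC(=O)[C:8]1=[N:5][N:3](C)[C@:4](C)(c2cccs2)[O:7]1`. As drawn, from left to right, this step is a 1,3-dipolar cycloaddition of a nitrile imine to a carbonyl group. Three of the ring atoms come from `C[N-:3][N+:5]#[C:8]C(=O)OC`: C8, which carries the ester group, then N5, then N3, which carries a methyl group. The other two come from `C[C:4](=[O:7])c1cccs1`: the carbonyl carbon C4, which carries a methyl group and a thiophene ring, and the carbonyl oxygen O7. In the first molecule the formal charges stand on N5, positive, and N3, negative; the product as drawn has no formal charges. Two bonds form, C8-O7 and N3-C4, and these close the ring. O7-C4 drops to a single bond. C8-N5 is drawn triple in the reactant and double in the product. The ester group stays on C8, and the methyl group stays on N3. In the product, C4 is bonded to N3, O7, its methyl group and the thiophene ring.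

Three questions stand open. How high is the saddle point on the way to this ring? Does one number describe that height, or does the number change with the level of theory on one fixed set of geometries? And where does the step end in energy?

Any answer needs a convention: unless something else is named, an energy here is an electronic energy at ωB97M-V/def2-TZVP on geometries from B3LYP-D3(BJ)/def2-SVP in the gas phase and a barrier is counted from the separated molecules. The calculation arrives at a barrier that comes to 9.6 kcal/mol in electronic energy above the separated molecules at ωB97M-V/def2-TZVP//B3LYP-D3(BJ)/def2-SVP in the gas phase. That figure belongs to one saddle point evaluated in one way. The structures can stay as they are while their energies are evaluated anew. With the saddle point and the minima on both sides kept as optimised at B3LYP-D3(BJ)/def2-SVP, the barrier in electronic energy above the separated molecules in the gas phase comes to 4.1 kcal/mol at B3LYP-D3(BJ)/def2-SVP, 10.6 kcal/mol at M06-2X/6-311+G(d,p), 10.9 kcal/mol at ωB97X-D/6-311+G(d,p), 7.9 kcal/mol at ωB97X-D/def2-SVP and 9.6 kcal/mol at ωB97M-V/def2-TZVP.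

Three comparisons start from the level that supplied the geometries. In the first, going from B3LYP-D3(BJ)/def2-SVP to ωB97X-D/def2-SVP//B3LYP-D3(BJ)/def2-SVP, in electronic energy in the gas phase, raises the barrier, counted from the separated molecules, by 3.8 kcal/mol. In the second, going from B3LYP-D3(BJ)/def2-SVP to M06-2X/6-311+G(d,p)//B3LYP-D3(BJ)/def2-SVP, in electronic energy in the gas phase, raises the barrier, counted from the separated molecules, by 6.5 kcal/mol. In the third, going from B3LYP-D3(BJ)/def2-SVP to ωB97X-D/6-311+G(d,p)//B3LYP-D3(BJ)/def2-SVP, in electronic energy in the gas phase, raises the barrier, counted from the separated molecules, by 6.8 kcal/mol.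

The remaining question concerns the end of the step. The path shows a -44.8 kcal/mol reaction energy in electronic energy between the minima at the two ends of the path at ωB97M-V/def2-TZVP//B3LYP-D3(BJ)/def2-SVP in the gas phase. The same path shows a -36.9 kcal/mol reaction energy in electronic energy between the minima at the two ends of the path at B3LYP-D3(BJ)/def2-SVP in the gas phase.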